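`O=[C:5]=[C:4](F)F.Cl[C:7]#[CH:3]`

Two fluorine atoms sit on C4 of the ketene `O=[C:5]=[C:4](F)F`, next to C5, the carbon that bears the oxygen; in the alkyne `Cl[C:7]#[CH:3]`, chlorine sits on C7 and hydrogen on C3. The product side holds a single molecule, `O=[C:5]1[C:4](F)(F)[C:7](Cl)=[CH:3]1`. As drawn, from left to right, this step is a [2+2] cycloaddition of a ketene with an alkyne to a cyclobutenone. Of the two bonds that form, C4-C7 joins the difluorinated carbon of the ketene to the chlorine-bearing carbon of the alkyne, and C5-C3 joins the carbon bearing the oxygen to the alkyne carbon that carries hydrogen. The triple bond of the alkyne is gone on the product side, where C3-C7 stands as a double bond. The carbon-carbon double bond of the ketene is gone as well: C4-C5 drops to a single bond. The product's ring has four members, all of them carbon. C4, doubly bonded in the ketene, is a saturated carbon in the product.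

The level is B3LYP-D3(BJ)/def2-SVP in the gas phase, for geometries and harmonic frequencies too; each reaction energy is the difference between the separate, relaxed molecules of the two sides: what the product side has, less what the reactant side has; throughout this class two molecules become one. This step's reaction energy is -78.0 kcal/mol in electronic energy and -73.9 kcal/mol with zero-point energy: a correction of +4.1 kcal/mol. Zero-point energy is what vibrations hold even at absolute zero; where two molecules join, part of their translation and rotation turns into new vibrations, which add to the product side's zero-point energy. Whatever the class, over 22,029 computed steps in which two molecules become one, the largest with 28 non-hydrogen atoms, the corrections centre on a median of +4.5 kcal/mol, with four in five between +3.4 kcal/mol and +5.6 kcal/mol; for a similar step of a class not counted here: add 4.5 kcal/mol to its electronic reaction energy; margin 1.1 kcal/mol. That margin comes from the classes counted, most of them cycloadditions, and holds less often outside them. For the 76 steps counted in this class alone the correction has a median of +4.0 kcal/mol and spans +3.5 kcal/mol to +5.2 kcal/mol in four cases of five; the step told here stands inside that range. On a further step of the class the estimate of the reaction energy with zero-point energy is its electronic reaction energy plus 4.0 kcal/mol, give or take 1.2 kcal/mol (how far that range reaches from its median); such a margin covers the correction alone and says nothing of how accurate either reaction energy is. For this step the count of molecules alone leads to -73.5 kcal/mol, the calculation to -73.9 kcal/mol: a gap of 0.4 kcal/mol, inside the count's margin of 1.1 kcal/mol. The class's rule on this step: -78.0 kcal/mol plus 4.0 kcal/mol gives -74.0 kcal/mol, 0.1 kcal/mol from the computed -73.9 kcal/mol, inside the class's margin of 1.2 kcal/mol; here the class's rule comes nearer.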